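Bonds to make and to unmake, by label, read straight off the drawn reaction: `CC[C:7](C)=[C:4]=O.BrC=[C:5]=[O:6]>>CC[C@@:7]1(C)[C:4](=O)[O:6]/[C:5]1=C\Br`.

As drawn, from left to right, this step is a [2+2] cycloaddition of two ketenes to a 4-alkylidene beta-lactone (the diketene type).

C7-C5 forms, a new carbon-carbon bond. C4-O6 forms, a new carbon-oxygen bond. Those are the two new bonds. The other two changes are changes of order: C7-C4 drops to a single bond, and C5-O6 drops to a single bond. Nothing breaks outright, and each of the four atoms C7, C4, C5 and O6 stays attached to the neighbour it had at the start.

Now the two molecules. The left-hand ketene, `CC[C:7](C)=[C:4]=O`, has C7 at its substituted end, and C7 carries an ethyl group and a methyl group. C7 is doubly bonded to C4, and C4 is doubly bonded to an oxygen that has no label. The right-hand ketene, `[O:6]=[C:5]=CBr`, has a carbon bearing one bromine and one hydrogen, doubly bonded to C5, and C5 is doubly bonded to O6. So the left-hand molecule reacts through its carbon-carbon double bond, and the right-hand one through its carbon-oxygen double bond. The unlabelled oxygen and the bromine-bearing carbon gain no bond as drawn.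

The product, `CC[C@@:7]1(C)[C:4](=O)[O:6]/[C:5]1=C\Br`, is new in one thing: a four-membered ring of C7, C4, O6 and C5. In it C7 bears the ethyl group, the methyl group and two ring carbons, and it is drawn as a stereocentre with one configuration. C4 is the carbonyl carbon of the ring, bonded to O6. C5 bears the exocyclic double bond to the bromine-bearing carbon, drawn with the bromine on the same side as O6.

Both barriers count from the separated molecules, at B3LYP-D3(BJ)/def2-SVP in the gas phase, with geometries and harmonic frequencies of that level; in this class two molecules meet at the saddle point.

Vibrations keep half a quantum each even at absolute zero: the zero-point energy; its change on the way to the saddle point goes into the barrier.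

In electronic energy 9.8 kcal/mol, with zero-point energy 11.4 kcal/mol: this reaction's correction comes to +1.6 kcal/mol.

Over 272 counted reactions of the class: a median of +1.3 kcal/mol, +0.8 kcal/mol to +1.9 kcal/mol for four in five.

A margin of 0.6 kcal/mol around the electronic barrier plus 1.3 kcal/mol took in at least four in five of these reactions: keep it for a further reaction.

This reaction's own sum, 11.1 kcal/mol, misses the computed 11.4 kcal/mol by 0.3 kcal/mol: inside the margin.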